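Student: How far does the barrier for this ring closure differ from one level of theory to another?

Tutor: Let us start from the drawing: `COc1cccc([C:1]#[N+:3][CH-:4][C:5](C#N)=[CH2:8])c1>>COc1cccc([C:1]2=[N:3][CH:4]=[C:5](C#N)[CH2:8]2)c1`. On the left, C1 carries a benzene ring with a methoxy group in the meta position, and a triple bond joins C1 to N3. N3 bears the formal plus charge. Its other neighbour, C4, carries one hydrogen and the formal minus charge. Next to C4 stands C5, which holds the cyano group and a double bond to the methylene end, C8. So C1 and C8 are the two ends of a chain of five atoms. On the right, the new bond C1-C8 closes a five-membered ring of C1, N3, C4, C5 and C8. C4-C5 rises to a double bond, C5-C8 drops to a single bond, and C1-N3, triple on the left, is drawn double on the right.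

The step drawn here, read from left to right, is a 1,5-electrocyclisation of a C-vinyl nitrile ylide.

The saddle point and the minima on both sides were optimised at B3LYP-D3(BJ)/def2-SVP, and every other level here is a single point on those geometries. How high does the saddle point stand at the geometry's own level? What do the other levels give on the same structures? And how far does each of those numbers stand from the first one?

The level is B3LYP-D3(BJ)/def2-SVP in the gas phase, the energies are given in electronic energy and a barrier is counted from the reactant at its lowest located minimum, unless something else is named. For the ring closure, the calculation has a barrier of 10.7 kcal/mol in electronic energy above the reactant at its lowest located minimum at B3LYP-D3(BJ)/def2-SVP in the gas phase. The first single point on that saddle point gives a barrier of 10.6 kcal/mol in electronic energy above the reactant at its lowest located minimum at M06-2X/6-311+G(d,p)//B3LYP-D3(BJ)/def2-SVP in the gas phase. The next level in line gives a barrier of 10.5 kcal/mol in electronic energy above the reactant at its lowest located minimum at M06-2X/6-31G(d)//B3LYP-D3(BJ)/def2-SVP in the gas phase.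

Now the two ends of the step, the open ylide and the closed ring. Their optimised minima come out with a reaction energy that comes to -46.6 kcal/mol in electronic energy between the reactant and the product, each at its lowest located minimum at B3LYP-D3(BJ)/def2-SVP in the gas phase. The first single point on those minima yields a reaction energy that comes to -51.5 kcal/mol in electronic energy between the reactant and the product, each at its lowest located minimum at M06-2X/6-311+G(d,p)//B3LYP-D3(BJ)/def2-SVP in the gas phase. The next level in line yields a reaction energy that comes to -53.8 kcal/mol in electronic energy between the reactant and the product, each at its lowest located minimum at M06-2X/6-31G(d)//B3LYP-D3(BJ)/def2-SVP in the gas phase.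

That leaves the distance of each barrier from the one at the geometry's own level, taken in the same order. In electronic energy in the gas phase, the change from B3LYP-D3(BJ)/def2-SVP to M06-2X/6-311+G(d,p)//B3LYP-D3(BJ)/def2-SVP moves the barrier, counted from the reactant at its lowest located minimum, by 0.1 kcal/mol: the two values count as about the same. In electronic energy in the gas phase, the change from B3LYP-D3(BJ)/def2-SVP to M06-2X/6-31G(d)//B3LYP-D3(BJ)/def2-SVP moves the barrier, counted from the reactant at its lowest located minimum, by 0.2 kcal/mol: the two values count as about the same.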